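Trust only what the drawing shows: `COC(=O)c1ccc([C:2]#[N+:9][CH-:4][C:6](C#N)=[CH2:8])cc1>>COC(=O)c1ccc([C:2]2=[N:9][CH:4]=[C:6](C#N)[CH2:8]2)cc1`. One bond has to be made, C2-C8, and none has to be broken outright. Other bonds are redrawn around it. C2-N9 is a triple bond on the left of the arrow and a double bond on the right. C4-C6 rises to a double bond. C6-C8 drops to a single bond. Check the atoms one by one. C2 carries the benzene ring with the ester group para to it, and it holds no hydrogen on either side. C4 bears one hydrogen, C6 bears the cyano group, and C8 is a methylene end with two hydrogens on both sides of the arrow. The cyano group and the ester group are drawn unchanged. On the left N9 has a positive formal charge and C4 a negative one; on the right both are neutral. In the reactant the atoms run as an open chain, C2, N9, C4, C6, C8, and the new bond joins its two ends. The product as drawn holds a five-membered ring with one nitrogen atom in it.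

The step drawn here, read from left to right, is a 1,5-electrocyclisation of a C-vinyl nitrile ylide. Names are cheap; figures need terms. Every energy here stands on these: energies are given in electronic energy at B3LYP-D3(BJ)/def2-SVP in the gas phase and a barrier is counted from the minimum at the reactant end of the path, unless something else is named. One more term needs fixing: by bond order is meant the Wiberg bond order in the IAO basis, by charge the IAO charge.

Where do C2 and C8 stand near the start of the stretch? The point at 1% of the stretch of the path in which the bonds change has an electronic energy at B3LYP-D3(BJ)/def2-SVP in the gas phase of 7.8 kcal/mol above the minimum at the reactant end of the path, with 2.76 Å for C2-C8 (bond order 0.15). Where along that stretch does the transition state lie? 29% of the stretch of the path in which the bonds change lies before the transition state. How high does it stand? The calculation gives a 10.6 kcal/mol barrier above the minimum at the reactant end of the path, in electronic energy at B3LYP-D3(BJ)/def2-SVP in the gas phase. Beside it stands an 8.6 kcal/mol barrier above the minimum at the reactant end of the path, in electronic energy at ωB97M-V/def2-TZVP//B3LYP-D3(BJ)/def2-SVP in the gas phase. And how far has C2-C8 come at that saddle point? At the transition state the forming bond stands at 25% of its change in bond order; under 40% counts as early and over 60% as late, so it is early; the per cent of the stretch measures something else, the place on the way. The path runs in one stage.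

Where does C2-C8 reach the middle of its change? C2-C8 has made half of its change by 48% of the stretch of the path in which the bonds change. What do C2 and C8 show beyond the saddle point? The point at 51% of the stretch of the path in which the bonds change has an electronic energy at B3LYP-D3(BJ)/def2-SVP in the gas phase of 5.3 kcal/mol above the minimum at the reactant end of the path, with 2.20 Å for C2-C8 (bond order 0.60). From the point at 51% of that stretch the energy has 52.0 kcal/mol yet to fall to the minimum at the product end of the path. The step comes out with a reaction energy of -46.7 kcal/mol between the minima at the two ends of the path, in electronic energy at B3LYP-D3(BJ)/def2-SVP in the gas phase. This step's reaction energy is better taken from ωB97M-V/def2-TZVP, which on the same geometries gives -53.8 kcal/mol.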